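Look at the two partners as drawn, and begin with the atoms that are going to react. In `COC(=O)[C:7](C#N)=[N+:9]=[N-:6]`, C7 carries two groups, an ester group and a cyano group, and it is doubly bonded to N9, which is joined in turn to the terminal N6. N9 bears the positive formal charge and N6 the negative one. In `COC(=O)O[CH:4]=[CH2:3]`, you have a carbon-carbon double bond between C4 and C3. C4 carries an oxygen that belongs to a methyl carbonate group, and C3 is a plain methylene end.

Now set both sides side by side: `COC(=O)[C:7](C#N)=[N+:9]=[N-:6].COC(=O)O[CH:4]=[CH2:3]>>COC(=O)O[C@H:4]1[N:6]=[N:9][C@@:7](C#N)(C(=O)OC)[CH2:3]1`.

The step drawn here, read from left to right, is a 1,3-dipolar cycloaddition of a diazo compound to an alkene.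

Read the labels across the arrow and you can name the changes yourself. Two bonds form: C7-C3 and N6-C4. C7-N9 drops to a single bond, and C3-C4 drops to a single bond. The product, `COC(=O)O[C@@H:4]1[CH2:3][C@:7](C#N)(C(=O)OC)[N:9]=[N:6]1`, contains a ring of five atoms. In that ring, C7 and C4 are joined through C3 on one side and through N9 and N6 on the other. C7 keeps its ester and cyano groups, and C4 keeps its carbonate oxygen.

What the drawing leaves open for you is the height of the climb and the place of the transition state on the path. Two conventions will serve you from here on. Unless something else is named, an energy here is an electronic energy at B3LYP-D3(BJ)/def2-SVP in the gas phase and a barrier is counted from the complex of the two partners. Also, by bond order is meant the Wiberg bond order in the IAO basis.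

Start with the pairs of atoms that have to bond, C7 with C3 and N6 with C4. At 2% of the stretch of the path in which the bonds change, the electronic energy at B3LYP-D3(BJ)/def2-SVP in the gas phase is 13.9 kcal/mol above the complex of the two partners, with C7-C3 at 2.60 Å (bond order 0.05), N6-C4 at 2.56 Å (0.05).

Where does the transition state lie? The transition state is reached at 42% of the stretch of the path in which the bonds change.

And how high does it stand? The climb comes out in the calculation as a barrier of 25.3 kcal/mol above the complex of the two partners, in electronic energy at B3LYP-D3(BJ)/def2-SVP in the gas phase. Beside it stands a barrier of 27.0 kcal/mol above the complex of the two partners, in electronic energy at ωB97M-V/def2-TZVP//B3LYP-D3(BJ)/def2-SVP in the gas phase.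

How far have the two forming bonds come at that point? At the transition state the two forming bonds stand, on average, at 37% of their change in bond order; under 40% counts as early and over 60% as late, so it is early; the per cent of the stretch measures something else, the place on the way. As for the profile as a whole, the path runs in one stage.

Now return to C7-C3 and N6-C4, and keep your eye on those two distances. At 49% of the stretch of the path in which the bonds change, the electronic energy at B3LYP-D3(BJ)/def2-SVP in the gas phase is 24.7 kcal/mol above the complex of the two partners, with C7-C3 at 2.11 Å (bond order 0.48), N6-C4 at 2.10 Å (0.44). From the point at 49% of that stretch the energy has 38.8 kcal/mol yet to fall to the minimum at the product end of the path. For the step as a whole, the calculation gives a reaction energy of -14.1 kcal/mol between the minima at the two ends of the path, in electronic energy at B3LYP-D3(BJ)/def2-SVP in the gas phase. On the same geometries the more reliable ωB97M-V/def2-TZVP gives this step a reaction energy of -24.7 kcal/mol.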